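We start with the bonds to make and break in `O1[C@@H:5]([CH3:4])[C@H:7]1[CH3:6]>>O([CH:5]=[CH2:4])[CH:7]=[CH2:6].[H][H]`: H4-H6 forms, and C4-H4, C5-C7 and C6-H6 break. The oxygen, C5 and C7 make up a three-membered ring as drawn. C5-C7 is the ring bond that breaks, so the ring opens at its carbon-carbon edge and the oxygen stays joined to both carbons. C4 and C6 are the two methyl carbons, and each gives up one hydrogen. Those two hydrogens end up as one molecule. C4-C5 rises to a double bond, and so does C7-C6.

At the saddle point the reacting atoms form a ring of six atoms. We have that saddle point and the minima on both sides from an optimisation at B3LYP-D3(BJ)/def2-SVP in gas phase, and every other level here is a single point on those geometries. So let us put the open questions on the board. How high is the barrier at each level? What is the reaction energy at each? By how much does the barrier differ from the number at the level of the geometry?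

For the energies, what follows is electronic energy at B3LYP-D3(BJ)/def2-SVP in the gas phase wherever nothing else is named, with each barrier counted from the minimum at the reactant end of the path. For this step the calculation gives a 75.8 kcal/mol barrier in electronic energy above the minimum at the reactant end of the path at B3LYP-D3(BJ)/def2-SVP in the gas phase. Alongside it we write a reaction energy of 33.1 kcal/mol in electronic energy between the minima at the two ends of the path at B3LYP-D3(BJ)/def2-SVP in the gas phase.

Next on the board stands B3LYP/def2-SVP. Its single points put the step at a 77.6 kcal/mol barrier in electronic energy above the minimum at the reactant end of the path at B3LYP/def2-SVP//B3LYP-D3(BJ)/def2-SVP in the gas phase. Beside that barrier we note a reaction energy of 32.3 kcal/mol in electronic energy between the minima at the two ends of the path at B3LYP/def2-SVP//B3LYP-D3(BJ)/def2-SVP in the gas phase. Going from B3LYP-D3(BJ)/def2-SVP to B3LYP/def2-SVP//B3LYP-D3(BJ)/def2-SVP, in electronic energy in the gas phase, raises the barrier, counted from the minimum at the reactant end of the path, by 1.8 kcal/mol.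

The remaining level on our list is ωB97M-V/def2-TZVP. Here the single points yield an 82.6 kcal/mol barrier in electronic energy above the minimum at the reactant end of the path at ωB97M-V/def2-TZVP//B3LYP-D3(BJ)/def2-SVP in the gas phase. For the two ends of the step we then write down a reaction energy of 36.3 kcal/mol in electronic energy between the minima at the two ends of the path at ωB97M-V/def2-TZVP//B3LYP-D3(BJ)/def2-SVP in the gas phase. Going from B3LYP-D3(BJ)/def2-SVP to ωB97M-V/def2-TZVP//B3LYP-D3(BJ)/def2-SVP, in electronic energy in the gas phase, raises the barrier, counted from the minimum at the reactant end of the path, by 6.8 kcal/mol.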